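Bonds to make and break in `FC(F)(F)c1ccc([C:6]([CH:1]=[C:8]=[O:2])=[O:5])cc1.FC(F)(F)[CH:4]=[O:3]>>FC(F)(F)c1ccc([C:6]2=[CH:1][C:8](=[O:2])[O:3][C@H:4](C(F)(F)F)[O:5]2)cc1`: O5-C4 and C8-O3 form, so two new bonds in all. Nothing breaks outright. Every other drawn change is a shift of bond order between atoms that stay joined: O5-C6 drops to a single bond, C4-O3 drops to a single bond, C1-C8 drops to a single bond, and C6-C1 rises to a double bond. O2-C8 is drawn double on both sides, so I give it no word of change.

Now who is who. The aryl partner holds a five-atom chain: O5 double-bonded to C6, C6 singly bonded to C1, C1 double-bonded to C8, C8 double-bonded to O2. C6 also carries a benzene ring with the trifluoromethyl group para to the chain. C1 carries the chain's one hydrogen. C8 stands between two double bonds, one to C1 and one to O2. The other partner is trifluoroacetaldehyde: C4 carries a hydrogen and a trifluoromethyl group and is double-bonded to O3.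

Read the two partners against each other. The chain offers O5 at one end and C8 at the other side of C1, and the aldehyde offers C4 and O3. Pair O5 with C4 and C8 with O3, and a ring closes. As drawn, the product ring holds six atoms, in the order C6, C1, C8, O3, C4, O5. O2 stays outside the ring as a carbonyl oxygen on C8, and the benzene ring stays on C6. C4 ends up with four different substituents and is drawn as one enantiomer.

How high is the barrier to that ring?

No structure was relaxed in a solvent: each number there rests on single points at the gas-phase geometries and is set against the gas phase; energies are electronic, at B3LYP-D3(BJ)/def2-SVP, the barrier counted from the complex of the two partners; 0.5 kcal/mol or less counts as about the same. For this step the calculation gives a barrier of 6.6 kcal/mol in the gas phase. In acetonitrile the conductor-like model raises the barrier by 0.3 kcal/mol and SMD raises it by 0.1 kcal/mol: both count as about the same as in the gas phase. In toluene the conductor-like model raises the barrier by 0.2 kcal/mol and SMD leaves it unchanged to the tenth of a kcal/mol: both count as about the same as in the gas phase. Acetonitrile and toluene leave the barrier about where the other does, 0.1 kcal/mol apart, both in the conductor-like model. By charge is meant the IAO charge. The labelled atoms are the carbons C1, C4, C6 and C8 and the oxygens O2, O3 and O5: O5-C4 and C8-O3 form, C6-C1 rises to a double bond, O5-C6, C1-C8 and C4-O3 drop to single bonds, and O2-C8 stays drawn as a double bond. At the transition state the labelled atoms bear about as much charge, signs aside, as at the reactant end of the path. Of every 100 steps computed alike whose labelled atoms bear about as much charge, signs aside, at the transition state, acetonitrile in the conductor-like model lowers the barrier in 46, leaves it about the same in 36 and raises it in 18: this step is one of the 36 with about the same barrier; in SMD acetonitrile leaves this step's barrier about the same.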